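Start at the reactant end of the path, before any bond has started to change, with the reaction as drawn: `CO[C:3]1=[N:7][CH2:6][CH2:8]1>>CO[C:3]([N:7]=[CH2:6])=[CH2:8]`. The step drawn here, read from left to right, is a four-electron ring opening of a 1-azetine.

The molecule on the left is a four-membered ring. Walk round it: C3, N7, C6, C8 and back to C3, which makes three carbons and one nitrogen. C3 and N7 share the one double bond of the ring. C6 and C8 are both methylene carbons, each carrying two hydrogens and nothing else, and a plain single bond joins them to one another. C6 is also bonded to the ring nitrogen, and C8 is also bonded to C3. The one substituent in the molecule sits on C3: a methoxy group, attached through its oxygen. So C3 has three neighbours, N7, C8 and that oxygen, and carries no hydrogen. N7 carries neither a hydrogen nor a group. Nothing in the drawing bears a formal charge.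

Now read across the arrow. The product on the right is an open chain, C8, C3, N7, C6 in a row, with no ring left. One bond goes and no new bond appears between atoms that were apart: C8-C6 breaks. The other three changes are changes of order on bonds that stay in place. C8-C3 rises to a double bond, so C8 ends up as a methylene end on C3. N7-C6 rises to a double bond, so C6 ends up as a methylene end on N7. C3-N7 drops to a single bond. Each of the four ring bonds is therefore touched, and the chain has a double bond at each end with a single bond in the middle. The four hydrogens on C6 and C8 stay where they are, two on each carbon on both sides of the arrow. The methoxy group stays on C3 from one end of the reaction to the other, bonded through the same oxygen, with C8 and N7 as the neighbours of its carbon.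

A bond's progress is the share made of its change in Wiberg bond order from end to end of the path; the energies, electronic, in the gas phase, at B3LYP-D3(BJ)/def2-SVP, count from the minimum at the reactant end of the path. This step's barrier is 37.2 kcal/mol and its reaction energy +5.2 kcal/mol. The saddle point has C8-C6 at 2.17 Å (bond order 0.58). There the breaking bond has come 45% of its way; in its class, 284 steps computed alike, the median is 46% and eight of ten lie between 44% and 50%: this step lies at the lower edge of that span, within a point of its end. These steps split at their median reaction energy, -6.2 kcal/mol: the more downhill half has its saddle points at a median of 45%, the other half at 47%: in this class the bonds have come less far at the saddle points of the more downhill steps; this step is of the less downhill half. Its class beside two others computed alike, in the order of their median reaction energies; each gives that median and the median of how far the bonds have come at the saddle points: a 1,3-dipolar cycloaddition of a sulfine (a thiocarbonyl oxide) to an alkyne, 405 steps: -57.5 kcal/mol, 30%; a [2+2] cycloaddition of two ketenes to a cyclobutane-1,3-dione, 68 steps: -27.8 kcal/mol, 39%; this step's class, 284 steps: -6.2 kcal/mol, 46%. A next step of this step's class has 4 points to allow for around the class's median: eight of ten or more of its steps keep within that; less far the more downhill that next step is. At the more reliable ωB97M-V/def2-TZVP the median reaction energy for the 1,3-dipolar cycloaddition of a sulfine to an alkyne would be about -50 kcal/mol in place of -57.5 kcal/mol.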